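`c1ccc(C[C@H:4]([O:7][CH:5]=[CH2:3])[CH:6]=[CH2:9])cc1`

Three groups besides hydrogen sit on C4, the stereogenic carbon of the reactant in `c1ccc(C[C@H:4]([O:7][CH:5]=[CH2:3])[CH:6]=[CH2:9])cc1>>c1ccc(C/[CH:4]=[CH:6]/[CH2:9][CH2:3][CH:5]=[O:7])cc1`: a benzyl group, the ether oxygen O7 and a vinyl group made of C6 and C9. As drawn, from left to right, this step is a Claisen-type [3,3]-sigmatropic rearrangement of an allyl vinyl or allyl aryl ether, sulfide or amine. The reactant `[CH2:3]=[CH:5][O:7][C@H:4]([CH:6]=[CH2:9])Cc1ccccc1` is an ether whose oxygen O7 joins two carbon fragments. On one side stands a vinyl group, with C5 bound to O7 and bearing one hydrogen, and C3 as its methylene end. On the other side stands the allyl unit of C4, C6 and C9, with C9 as a second methylene end. C6 carries one hydrogen, and neither C3 nor C9 bears a substituent. The benzyl methylene links C4 to the phenyl ring, which holds no reacting atom. The two methylene ends are the atoms that become bonded: C3-C9 forms, and O7-C4 breaks. Along the chain between them, C5-O7 rises to a double bond and C4-C6 rises to a double bond, while C3-C5 drops to a single bond and C6-C9 drops to a single bond. At the saddle point the reacting atoms C3, C5, O7, C4, C6 and C9 form a ring of six atoms, a chair. The product `[O:7]=[CH:5][CH2:3][CH2:9]/[CH:6]=[CH:4]/Cc1ccccc1` is an aldehyde: O7 is now the carbonyl oxygen on C5, and C5 keeps its hydrogen. C4, still bearing the benzyl group, is now an alkene carbon, joined to C6 by a new trans double bond, and the new bond makes C9 and C3 neighbouring methylene carbons in the chain that links C6 to C5. Both barriers are electronic energies in the gas phase, counted from the reactant at its lowest located minimum, on geometries from B3LYP-D3(BJ)/def2-SVP. From M06-2X/def2-TZVP to ωB97M-V/def2-TZVP this step's barrier goes from 31.3 kcal/mol to 30.2 kcal/mol: by -1.1 kcal/mol. The 2,091 steps of its class computed alike show -1.1 kcal/mol in the median for that change, eight of ten between -1.6 kcal/mol and -0.2 kcal/mol: this step lies inside that span. A next step of this class computed alike: its barrier at M06-2X/def2-TZVP plus the class's median, give or take 0.9 kcal/mol, is what to expect at ωB97M-V/def2-TZVP: it held in eight of ten or more of these steps. For this step the sum is 30.2 kcal/mol and the barrier at ωB97M-V/def2-TZVP 30.2 kcal/mol: 0.0 kcal/mol apart, within the allowance.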